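Which bonds have to be made, and which have to give up part of their order, in `O=[C:1]=[CH:5]F.FC(F)(F)c1cccc([CH:4]=[O:7])c1>>O=[C:1]1[C@H:5](F)[C@H:4](c2cccc(C(F)(F)F)c2)[O:7]1`? C5-C4 forms. C1-O7 forms. Those are the two new bonds, and between them they tie the two molecules together at two places. C5-C1 drops to a single bond, and C4-O7 drops to a single bond. Does anything come apart outright? Nothing does: each of those two pairs of atoms stays joined in the product.

Now, what are you looking at on the left? One partner is fluoroketene, and you can read it along its chain: an oxygen, then C1, then C5. C1 is the central ketene carbon, with a double bond to that oxygen and a double bond to C5. The other partner is a substituted benzaldehyde, in which C4 is the aldehyde carbon and O7 the aldehyde oxygen.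

As drawn, from left to right, this step is a [2+2] cycloaddition of a ketene with a carbonyl compound to a beta-lactone.

So what does each reacting atom carry, beyond the bonds we have just named? Take the ketene. C5 bears one fluorine and one hydrogen, so the halogen stands directly on a carbon that gains a new bond. C1 bears its oxygen and nothing else. Turn to the aldehyde. C4 bears one hydrogen and the benzene ring. That ring carries a trifluoromethyl group meta to the aldehyde carbon, which places the group on the ring two carbons away from the point of attachment, and so outside the reacting atoms. O7 bears nothing beyond C4 on the left.

And on the right? The product holds a four-membered ring, made of three carbons and one oxygen. Walk round it and you meet C1, C5, C4 and O7, and then C1 again. C1 keeps its outer oxygen as a carbonyl group. C5 keeps its fluorine and its hydrogen, and C4 keeps its hydrogen and its aryl group, so both are stereocentres as drawn. O7 now links C4 to C1.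

At B3LYP-D3(BJ)/def2-SVP in the gas phase: electronic energies, counted from the complex of the two partners; a bond's progress is the share made of its change in Wiberg bond order between the path's two ends. The step has a barrier of 14.8 kcal/mol and a reaction energy of -32.6 kcal/mol. The saddle point in numbers: C5-C4 2.47 Å (bond order 0.20) and C1-O7 1.78 Å (bond order 0.43). There the two forming bonds have come 31% of their way on the mean; in its class, 342 steps computed alike, the median is 34% and eight of ten lie between 29% and 41%: this step lies inside that span. These steps split at their median reaction energy, -30.7 kcal/mol: the more downhill half has its saddle points at a median of 32%, the other half at 36%: 4 points apart, the more downhill half the less far along, but step by step the tie is weak (a correlation of +0.33 between reaction energy and progress; under +0.50): in this class the two halves do not part clearly; this step is of the more downhill half. Beside two other classes computed alike, from the most downhill on, each with its median reaction energy and the median of how far the bonds have come at its saddle points: 274 steps of the kind a retro-Diels-Alder loss of dinitrogen from a 3,6-dihydropyridazine to a diene: -31.5 kcal/mol, 38%; this step's own class, 342 steps: -30.7 kcal/mol, 34%; 508 steps of the kind a [1,5]-sigmatropic hydrogen shift: -3.4 kcal/mol, 49%. In this step's class the bonds have come within 7 points of the class's median in eight of ten or more of the steps: so much to allow for on a next step of the class.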